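I start with the reactant, `C=[C:2]1[CH-:1][N@@+:5]1(C)N`. I see a ring of three atoms: C1, C2 and N5. C1 carries a formal negative charge and one hydrogen. N5 carries a formal positive charge, and it holds a methyl group and an amino group besides its two ring bonds. C2 has a double bond to a methylene group outside the ring.

Now the product, `C=[C:2]=[CH:1][N:5](C)N`. The ring is gone. N5 is neutral and still bonded to C1, to its methyl group and to its amino group. C2 has lost its link to nitrogen. I write down the change: N5-C2 breaks. Then the carbon side: C1-C2 rises to a double bond. C2 now stands between two double bonds, one to C1 and one to the methylene end. The formal charges have cancelled. One molecule goes in and one molecule comes out, and the reacting atoms C1, C2 and N5 form a ring of three atoms at the transition state.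

How high is the climb out of this ring? I have nothing for the case itself yet, and I want a number to start from. I turn to relatives of this step. What makes them relatives, and how many of them are counted?

What makes these reactions one class: N5-C2 breaks, and C1-C2 changes its bond order; one reactant molecule; the RGD1 data set, computed anew at B3LYP-D3(BJ)/def2-SVP. Nothing else is shared by rule. The numbers of the class are counted over 33 of the reactions of this class from the RGD1 data set that we have computed anew, drawn by lot, each with a path of our own that joins its two ends.

Before I take an energy from them I fix the convention: the level is ωB97M-V/def2-TZVP//B3LYP-D3(BJ)/def2-SVP in the gas phase and the energies are given in electronic energy, unless something else is named; a barrier is counted from the minimum at the reactant end of the path.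

Now the anchor. Over these relatives I find a median barrier of the class of 10.2 kcal/mol in electronic energy above the minimum at the reactant end of the path. How wide is the spread upward? The upper mark is a 90th-percentile barrier of the class of 16.2 kcal/mol. And where do these openings end in energy? The calculations give a median reaction energy of the class of -50.7 kcal/mol in electronic energy.

I commit to the estimate for my case. Here is its fate: the class card's estimate of 10.2 kcal/mol for the barrier in electronic energy above the minimum at the reactant end of the path at ωB97M-V/def2-TZVP//B3LYP-D3(BJ)/def2-SVP in the gas phase, made without this reaction, came out 1.1 kcal/mol too high. How far can I trust such a transfer of a median to a left-out member? The test of the card on itself gives a mean absolute error of 2.7 kcal/mol for the card's own estimate of the barrier in electronic energy (the median of the other members), each member left out in turn. As a count, for 61% of the members the left-out estimate lies within two kcal/mol of the calculated barrier.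

Next, my reaction's own energies. The path through the saddle point has a 9.1 kcal/mol barrier in electronic energy above the minimum at the reactant end of the path at ωB97M-V/def2-TZVP//B3LYP-D3(BJ)/def2-SVP in the gas phase. What does the opening return at the other end? The computed answer is a reaction energy of -44.9 kcal/mol in electronic energy between the minima at the two ends of the path at ωB97M-V/def2-TZVP//B3LYP-D3(BJ)/def2-SVP in the gas phase. Where on the path does the top lie? In the calculation, the saddle point is early.

The lengths remain. Only one bond is cut, and I ask how stretched it is at the top. Among the relatives the range runs from a 10th-percentile N5-C2 length of 1.73 Å at the transition states of the class to a 90th-percentile N5-C2 length of 1.93 Å. I try the same transfer for the length: the class card's estimate of 1.84 Å for N5-C2 at the transition state, made without this reaction, came out 0.11 Å too long. The optimised saddle point of my own reaction has N5-C2 at 1.73 Å at the transition state.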